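`C1CC12[CH:8]=[CH:5][CH:7]=[CH:1]2.C=C[CH:6]=[O:2]>>C=C[C@H:6]1[C@@H:8]2C3(CC3)[C@@H:1]([CH:7]=[CH:5]2)[O:2]1` joins two molecules. One is a five-membered carbocycle with two conjugated double bonds whose saturated ring carbon is shared with a cyclopropane; the other is an aldehyde with a vinyl group on the carbonyl carbon. As drawn, C8-C6 forms and C1-O2 forms, and the vinyl group is carried unchanged into the bicyclic ether. In the naming used below, partner A is `[CH:5]1=[CH:8]C2([CH:1]=[CH:7]1)CC2`, which bears C1, C5, C7 and C8, and partner B is `C=C[CH:6]=[O:2]`, which bears O2 and C6. In the calculation the reactant end of the path is one complex in which the two partners lie side by side. The reacting atoms form a ring of six atoms at the endo transition state.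

The Wiberg bond orders (IAO basis, at B3LYP-D3(BJ)/def2-SVP) of the bonds that change, each at the reactant end of the path, at the transition state and at the product end: C8-C6 0.00, 0.51, 0.93; C1-O2 0.00, 0.41, 0.91; C5-C7 1.15, 1.51, 1.89; C8-C5 1.76, 1.29, 1.01; C7-C1 1.76, 1.33, 1.00; C6-O2 1.85, 1.34, 0.95.

In the mode that belongs to the single imaginary frequency of 571i cm-1 at the transition state, C8-C6 has the largest share of the stretching of the two forming bonds: 67%.

Again reactant end, transition state, product end of the path: the labelled atoms' IAO charges, at B3LYP-D3(BJ)/def2-SVP, in e: C8 -0.16, -0.14, -0.12; C5 -0.17, -0.11, -0.14; C7 -0.17, -0.17, -0.16; C1 -0.16, 0.02, 0.08; C6 0.26, 0.14, 0.09; O2 -0.39, -0.46, -0.41.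

C6 is the carbonyl carbon of the aldehyde, placed between the vinyl group and O2, and the calculation finds that on the way to the transition state C6 has become more negative by 0.12 e: the largest such shift among the labelled atoms. C1 is a terminal carbon of the conjugated pair of double bonds, bonded on one side to C7 and on the other to the spiro carbon of the cyclopropane; for the atoms of the carbocycle, on the way to the transition state C1 has become more positive by 0.18 e: the largest such shift among the labelled atoms. For the spiro-fused carbocycle taken whole, partner A as a whole bears a net charge of +0.26 e at the transition state: it has given up that much negative charge to the other partner.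

Reactant end of the path, transition state, product end: in that order, the sum of the Wiberg orders of the changing bonds that end at one atom: C6 (C8-C6 and C6-O2): 1.85, 1.85, 1.88, all three within 0.10 of each other; C1 (C1-O2 and C7-C1): 1.76, 1.74, 1.91, the transition state's neither the lowest nor the highest of the three by as much as 0.10.

For the closure of the oxygen-bridged ring through C8-C6 and C1-O2, the computed path has a barrier in electronic energy above the separated molecules at ωB97M-V/def2-TZVP//B3LYP-D3(BJ)/def2-SVP in the gas phase that comes to 23.7 kcal/mol.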